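`COC(OC)[C@H:2]([CH2:7][CH:1]=[CH2:3])[CH:8]=[CH2:4]`

Two sigma bonds change hands in this step: C3-C4 forms and C7-C2 breaks. In the reactant `COC(OC)[C@H:2]([CH2:7][CH:1]=[CH2:3])[CH:8]=[CH2:4]` the carbon C2 carries three groups: the dimethoxymethyl group, a vinyl group made of C8 and C4, and an allyl group made of C7, C1 and C3. The two terminal methylene carbons, C3 and C4, are the atoms that have to meet. As the structures are drawn, C1-C7 rises to a double bond and C2-C8 rises to a double bond, while C3-C1 drops to a single bond and C8-C4 drops to a single bond. The product `COC(OC)/[CH:2]=[CH:8]\[CH2:4][CH2:3][CH:1]=[CH2:7]` is again an open chain with two alkene units, one of them now standing next to the carbon that bears the two methoxy groups. At the saddle point the reacting atoms C2, C7, C1, C3, C4 and C8 form a ring of six atoms, in a boat shape. The saddle point and the minima on both sides were optimised at B3LYP-D3(BJ)/def2-SVP in the gas phase; each of the two other levels is a single point on those geometries.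

What remains open is a matter of energies. How high is the barrier at the level of the geometries? What do the two other levels give for the same stationary points? How do the two sides of the reaction stand to each other in energy? By what amount does each of the other levels differ in its barrier from the level of the geometries?

A convention is needed here: energies are given in electronic energy at B3LYP-D3(BJ)/def2-SVP in the gas phase, unless something else is named, and a barrier is counted from the reactant at its lowest located minimum. For the barriers, on the geometries optimised at B3LYP-D3(BJ)/def2-SVP, the saddle point's and those of the minima on both sides, the barrier in electronic energy above the reactant at its lowest located minimum in the gas phase comes to 40.8 kcal/mol at B3LYP-D3(BJ)/def2-SVP, 45.8 kcal/mol at M06-2X/6-311+G(d,p) and 49.0 kcal/mol at ωB97X-D/def2-SVP.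

The reaction energy is a separate matter. The optimisation level yields a 0.9 kcal/mol reaction energy in electronic energy between the separate, relaxed molecules of the two sides at B3LYP-D3(BJ)/def2-SVP in the gas phase. The next level returns a 1.6 kcal/mol reaction energy in electronic energy between the separate, relaxed molecules of the two sides at M06-2X/6-311+G(d,p)//B3LYP-D3(BJ)/def2-SVP in the gas phase. The third level comes to a 1.2 kcal/mol reaction energy in electronic energy between the separate, relaxed molecules of the two sides at ωB97X-D/def2-SVP//B3LYP-D3(BJ)/def2-SVP in the gas phase.

Now the shifts, in the same order of levels. Set against B3LYP-D3(BJ)/def2-SVP, M06-2X/6-311+G(d,p)//B3LYP-D3(BJ)/def2-SVP raises the barrier, counted from the reactant at its lowest located minimum, by 4.9 kcal/mol, both in electronic energy in the gas phase. Set against B3LYP-D3(BJ)/def2-SVP, ωB97X-D/def2-SVP//B3LYP-D3(BJ)/def2-SVP raises the barrier, counted from the reactant at its lowest located minimum, by 8.2 kcal/mol, both in electronic energy in the gas phase.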